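Here are the bonds we have to make and break, written out on the board: `C=[CH:9][CH2:5][C:6](=[O:7])[N:4](C)O>>[O:7]=[C:6]=[CH2:5].C=[CH:9][N:4](C)O`. N4-C9 forms, C5-C9 breaks and N4-C6 breaks. C5-C6 rises to a double bond. Reading the left side, C9 carries the terminal alkene carbon and is bonded to C5, C5 is bonded to the carbonyl carbon C6, and C6 is bonded to N4, which bears a methyl group and a hydroxyl group. Reading the right side, C5 and C6 leave as `[CH2:5]=[C:6]=[O:7]`, and C9 ends up on N4 in `C=[CH:9][N:4](C)O`. So C9 changes partners, from C5 to N4, and the one molecule comes apart into two.

At the saddle point, four of the five labelled atoms form a ring, and a bond that changes only in its computed order, C6-O7, lies outside it. We have the saddle point and the minima on both sides as optimised at B3LYP-D3(BJ)/def2-SVP in the gas phase, and each other level we use is a single point on those geometries.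

Three questions stand open for us. How high is this barrier at each level? How far does its number differ from one level to the next? And what is the reaction energy at each of them?

Energies are given in electronic energy at B3LYP-D3(BJ)/def2-SVP in the gas phase, unless something else is named, and a barrier is counted from the minimum at the reactant end of the path.

We take the shifts ahead of the barriers themselves, and we begin by taking off the dispersion term. In the calculation, at B3LYP-D3(BJ)/def2-SVP, in electronic energy, the D3(BJ) dispersion term lowers the barrier, counted from the minimum at the reactant end of the path, by 1.6 kcal/mol. Two levels with other names remain on our list. As computed, set against B3LYP-D3(BJ)/def2-SVP, M06-2X/def2-TZVP//B3LYP-D3(BJ)/def2-SVP moves the barrier, counted from the minimum at the reactant end of the path, by 0.1 kcal/mol, which counts as about the same, both in electronic energy in the gas phase. On the same structures, set against B3LYP-D3(BJ)/def2-SVP, ωB97M-V/def2-TZVP//B3LYP-D3(BJ)/def2-SVP moves the barrier, counted from the minimum at the reactant end of the path, by 0.6 kcal/mol, which counts as about the same, both in electronic energy in the gas phase.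

Now the barriers themselves, level by level, in the order we used for the shifts. Keeping the structures of the saddle point and of the minima on both sides as B3LYP-D3(BJ)/def2-SVP gave them, the barrier in electronic energy above the minimum at the reactant end of the path in the gas phase is 85.1 kcal/mol at B3LYP-D3(BJ)/def2-SVP, 86.6 kcal/mol at B3LYP/def2-SVP, 85.0 kcal/mol at M06-2X/def2-TZVP and 85.7 kcal/mol at ωB97M-V/def2-TZVP.

Now the other end of the path, with the same four levels, starting from the level of the geometry. The calculation gives a 31.0 kcal/mol reaction energy in electronic energy between the minima at the two ends of the path at B3LYP-D3(BJ)/def2-SVP in the gas phase. Next on the board goes a 30.4 kcal/mol reaction energy in electronic energy between the minima at the two ends of the path at B3LYP/def2-SVP//B3LYP-D3(BJ)/def2-SVP in the gas phase. Then comes a 29.4 kcal/mol reaction energy in electronic energy between the minima at the two ends of the path at M06-2X/def2-TZVP//B3LYP-D3(BJ)/def2-SVP in the gas phase. The final entry is a 30.2 kcal/mol reaction energy in electronic energy between the minima at the two ends of the path at ωB97M-V/def2-TZVP//B3LYP-D3(BJ)/def2-SVP in the gas phase.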